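Notes to self on `C[C:6](C)=[CH:2]O.C[CH2:8][CH:9]=O>>C[C:6](C)([CH:2](O)[CH:9]=O)[CH2:8]C`. The forecaster thought first of a four-centre exchange in which a carbon-carbon single bond of the aldehyde would be added across the enol double bond. That reading was the ground for everything it guessed afterwards.

What the drawings say, before any reasoning. The reactants are the enol `C[C:6](C)=[CH:2]O` and the aldehyde `C[CH2:8][CH:9]=O`. The product is one molecule, `C[C:6](C)([CH:2](O)[CH:9]=O)[CH2:8]C`. C8-C6 forms and C9-C2 forms. C8-C9 breaks. C6-C2 drops to a single bond. The aldehyde oxygen on C9 and the hydroxyl group on C2 appear on both sides of the equation, and no hydrogen changes its place between the drawings. The reacting atoms form a ring of four atoms at the transition state.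

Now the forecast. The forecaster reasoned that moving a saturated alkyl carbon between two carbon centres should be very costly, since it saw no lone pair and no cationic centre to assist. It pictured C8 as partly bonded to C9 and to C6 at once, and it expected poor overlap in that arrangement. The forecaster argued that the enol pi bond would have to be largely given up before the new bonds were strong. It thought the hydroxyl group and the two methyl groups might help somewhat, and it thought the carbonyl group could take up some developing charge. The forecaster judged these aids too weak to change the outcome, so it expected a very high barrier. On the energy balance, the forecaster reasoned that trading one single bond and one pi bond for two single bonds should be favourable, so it expected a central transition state. For the geometry it expected both bonds to C8 to be long, with the breaking one somewhat shorter than the forming one.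

The saddle point and the energies are the RGD1 data set's: electronic energies at B3LYP-D3/TZVP in the gas phase, each side as the set optimised it, each molecule on its own. The set assigned the saddle point to this reaction with a trained classifier and reports no path followed from it at a DFT level. Bond orders (Wiberg, IAO basis) and IAO charges are ours, at B3LYP-D3(BJ)/def2-SVP on the set's geometries.

Geometry of the four-membered arrangement comes next in my notes. For the forming bond to the ethyl carbon, the optimised saddle point has C8-C6 measuring 2.56 Å at the transition state. The forecast of 2.25 Å for C8-C6 came out 0.31 Å too short. The bond that breaks comes out with C8-C9 measuring 2.03 Å. On that distance, the forecast of 2.15 Å for C8-C9 came out 0.12 Å too long, which counts as a hit. For the remaining new bond the structure shows C9-C2 measuring 1.60 Å.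

How far has each bond come? In bond-order terms, C8-C6 has made 25% of its change in bond order, and C9-C2 has made 83% of its change in bond order. For the breaking bond, C8-C9 has made 50% of its change in bond order. Worth copying down next to those: at the transition state, C9-C2 is further along than C8-C6, and C9-C2 is further along than C8-C9 at the transition state. The former double bond of the enol shows a C6-C2 bond order of 1.08 at the transition state. The same analysis assigns a synchronicity of 0.71 at the transition state. Averaging over the ring, on average the three forming and breaking bonds stand at 53% of their change in bond order at the transition state. As to where the saddle point sits between the two sides, the blind forecast that the transition state would be central holds: the transition state is central.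

Energies to finish. Comparing product and reactants gives a reaction energy that comes to -17.3 kcal/mol. For the way back there is a reverse barrier of 80.9 kcal/mol above the product. In the forward direction the calculation finds a 63.6 kcal/mol barrier above the separate reactants. For the height of the climb, the blind forecast of 72.0 kcal/mol for the barrier came out 8.4 kcal/mol too high.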